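Take the step as drawn, `CN(C)[c:7]1nc[cH:9][n:5][n:1]1.c1cncc([C:3]#[CH:2])c1>>CN(C)[c:7]1nc[cH:9][c:3](-c2cccnc2)[cH:2]1.[N:5]#[N:1]`, and start with what sits on the reacting atoms. The molecule `CN(C)[c:7]1nc[cH:9][n:5][n:1]1` is a six-membered ring with three nitrogens. A dimethylamino group stands on C7, and C7 is bonded to N1 and to a further ring nitrogen. C9 carries a hydrogen and is bonded to N5, and N5 is bonded to N1. Now turn to the alkyne `[CH:2]#[C:3]c1cccnc1`: C2 is the end carbon with its hydrogen, and C3 carries the pyridine ring. What has to change? Two bonds form, C7-C2 and C9-C3, and two break, C7-N1 and N5-C9, and N1 and N5 leave as dinitrogen.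

The step drawn here, read from left to right, is a Diels-Alder reaction of a triazine or pyridazine with an alkyne in which dinitrogen leaves in the same kinetic step.

From the saddle point the path followed at this level leads down to the aromatic ring and dinitrogen and passes the bicyclic adduct's geometry without stopping at a minimum.

Two questions are open for you. How high is the barrier of this step? And what becomes of that one number when you change the kind of energy or the method?

To fix terms, here the level is ωB97M-V/def2-TZVP//B3LYP-D3(BJ)/def2-SVP in the gas phase, energies are told in electronic energy and a barrier is measured from the separated molecules, save where something else is named. The calculation finds a barrier of 27.3 kcal/mol above the separated molecules, in electronic energy at ωB97M-V/def2-TZVP//B3LYP-D3(BJ)/def2-SVP in the gas phase. That bare electronic energy is your starting point.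

What does zero-point energy do? Include it and you have a barrier of 27.8 kcal/mol above the separated molecules, in electronic energy with zero-point energy at ωB97M-V/def2-TZVP//B3LYP-D3(BJ)/def2-SVP in the gas phase. Go on to enthalpy, and the saddle point stands at a barrier of 27.2 kcal/mol above the separated molecules, in enthalpy at ωB97M-V/def2-TZVP//B3LYP-D3(BJ)/def2-SVP in the gas phase. Free energy comes next, and its harmonic form gives a barrier of 41.2 kcal/mol above the separated molecules, in free energy (harmonic, 1 atm) at ωB97M-V/def2-TZVP//B3LYP-D3(BJ)/def2-SVP in the gas phase. Treat the low modes after Grimme and you arrive at a barrier of 42.1 kcal/mol above the separated molecules, in free energy (low modes after Grimme, 1 atm) at ωB97M-V/def2-TZVP//B3LYP-D3(BJ)/def2-SVP in the gas phase.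

What about the standard state? For dissolved species the standard state is the reference concentration at which every species is counted in a free energy, a mole in each litre. On that footing the harmonic form comes out as a barrier of 39.3 kcal/mol above the separated molecules, in free energy (harmonic, 1 M) at ωB97M-V/def2-TZVP//B3LYP-D3(BJ)/def2-SVP in the gas phase. Keep the molar state, take the Grimme treatment of the low modes, and you have a barrier of 40.3 kcal/mol above the separated molecules, in free energy (low modes after Grimme, 1 M) at ωB97M-V/def2-TZVP//B3LYP-D3(BJ)/def2-SVP in the gas phase.

Now hold the structures fixed and change the method alone. In the calculation, one set of structures, the saddle point and the minima on both sides as optimised at B3LYP-D3(BJ)/def2-SVP, gives a barrier in electronic energy above the separated molecules in the gas phase of 25.5 kcal/mol at B3LYP-D3(BJ)/def2-SVP, 33.9 kcal/mol at B3LYP/6-31G(d), 26.4 kcal/mol at M06-2X/6-311+G(d,p), 30.7 kcal/mol at ωB97X-D/def2-TZVP and 27.3 kcal/mol at ωB97M-V/def2-TZVP.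

Take the shifts one at a time. With B3LYP-D3(BJ)/def2-SVP as the reference, B3LYP/6-31G(d)//B3LYP-D3(BJ)/def2-SVP gives a barrier, counted from the separated molecules, that is 8.4 kcal/mol higher, in electronic energy in the gas phase. Next, with B3LYP-D3(BJ)/def2-SVP as the reference, ωB97X-D/def2-TZVP//B3LYP-D3(BJ)/def2-SVP gives a barrier, counted from the separated molecules, that is 5.2 kcal/mol higher, in electronic energy in the gas phase. Finally, with B3LYP-D3(BJ)/def2-SVP as the reference, M06-2X/6-311+G(d,p)//B3LYP-D3(BJ)/def2-SVP moves the barrier, counted from the separated molecules, by no more than 0.9 kcal/mol, in electronic energy in the gas phase: the two values count as about the same.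

And where does the step lead? The path ends with a reaction energy of -91.4 kcal/mol between the minima at the two ends of the path, in electronic energy at ωB97M-V/def2-TZVP//B3LYP-D3(BJ)/def2-SVP in the gas phase. The geometry's own method has a reaction energy of -86.4 kcal/mol between the minima at the two ends of the path, in electronic energy at B3LYP-D3(BJ)/def2-SVP in the gas phase.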